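Let us begin with the ring of reacting atoms, six of them at the saddle point, and to read it we write the step on the board: `Cl[C:7]1=[CH:1][CH:6]=[CH:8]C1.COC(=O)C[CH:4]=[O:3]>>COC(=O)C[C@H:4]1[C@@:7]2(Cl)C[C@H:8]([CH:6]=[CH:1]2)[O:3]1`. Walking round that ring, we pass C7, C1, C6, C8, O3 and C4, and the calculation has this transition state as exo.

Now the two molecules as drawn. The left-hand one is a five-membered carbon ring with chlorine on C7; C7 and C1 are doubly bonded, and so are C6 and C8. Its partner carries the ester group at one end of a methylene link and the carbon-oxygen double bond C4-O3 at the other. C7-C4 forms, and C8-O3 forms. C4-O3 drops to a single bond. C7-C1 drops to a single bond, C6-C8 drops to a single bond, and C1-C6 rises to a double bond. What we reach is `COC(=O)C[C@@H:4]1[O:3][C@H:8]2[CH:6]=[CH:1][C@:7]1(Cl)C2`, with chlorine still on C7.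

The step drawn here, read from left to right, is a hetero-Diels-Alder reaction of a diene with a heterodienophile.

The drawing gives us no energy, so we have two questions. How high is the barrier for this step? And how far does that number differ from one level of theory to the next? We take the saddle point and the minima on both sides from an optimisation at B3LYP-D3(BJ)/def2-SVP, and every other level here is a single point on those geometries. The setting, unless another is named: electronic energy, B3LYP-D3(BJ)/def2-SVP, the gas phase, with a barrier measured from the separated molecules.

We take the shifts before any barrier, each counted from the geometry's own level. We start by changing only the basis set. Going from B3LYP-D3(BJ)/def2-SVP to B3LYP-D3(BJ)/6-31G(d)//B3LYP-D3(BJ)/def2-SVP, in electronic energy in the gas phase, moves the barrier, counted from the separated molecules, by 0.0 kcal/mol: the two values count as about the same. Next we change the basis set again. Going from B3LYP-D3(BJ)/def2-SVP to B3LYP-D3(BJ)/def2-TZVP//B3LYP-D3(BJ)/def2-SVP, in electronic energy in the gas phase, raises the barrier, counted from the separated molecules, by 5.8 kcal/mol.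

Now a second functional enters, on two basis sets. Going from B3LYP-D3(BJ)/def2-SVP to PBE0-D3(BJ)/def2-SVP//B3LYP-D3(BJ)/def2-SVP, in electronic energy in the gas phase, lowers the barrier, counted from the separated molecules, by 2.5 kcal/mol. Its partner on the other basis set comes next. Going from B3LYP-D3(BJ)/def2-SVP to PBE0-D3(BJ)/def2-TZVP//B3LYP-D3(BJ)/def2-SVP, in electronic energy in the gas phase, raises the barrier, counted from the separated molecules, by 2.4 kcal/mol. One level remains, with a third functional. Going from B3LYP-D3(BJ)/def2-SVP to ωB97X-D/def2-SVP//B3LYP-D3(BJ)/def2-SVP, in electronic energy in the gas phase, raises the barrier, counted from the separated molecules, by 3.6 kcal/mol.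

With the shifts on the board, we write down the barriers themselves, in the same order of levels. Keeping the structures of the saddle point and of the minima on both sides as B3LYP-D3(BJ)/def2-SVP gave them, the barrier in electronic energy above the separated molecules in the gas phase is 15.4 kcal/mol at B3LYP-D3(BJ)/def2-SVP, 15.4 kcal/mol at B3LYP-D3(BJ)/6-31G(d), 21.2 kcal/mol at B3LYP-D3(BJ)/def2-TZVP, 12.9 kcal/mol at PBE0-D3(BJ)/def2-SVP, 17.8 kcal/mol at PBE0-D3(BJ)/def2-TZVP and 19.0 kcal/mol at ωB97X-D/def2-SVP.

Now the two ends of the step, again level by level. We start with a -11.9 kcal/mol reaction energy in electronic energy between the separate, relaxed molecules of the two sides at B3LYP-D3(BJ)/def2-SVP in the gas phase. Beside it we write a -12.2 kcal/mol reaction energy in electronic energy between the separate, relaxed molecules of the two sides at B3LYP-D3(BJ)/6-31G(d)//B3LYP-D3(BJ)/def2-SVP in the gas phase. The next entry is a -4.8 kcal/mol reaction energy in electronic energy between the separate, relaxed molecules of the two sides at B3LYP-D3(BJ)/def2-TZVP//B3LYP-D3(BJ)/def2-SVP in the gas phase. For the second functional we have a -19.7 kcal/mol reaction energy in electronic energy between the separate, relaxed molecules of the two sides at PBE0-D3(BJ)/def2-SVP//B3LYP-D3(BJ)/def2-SVP in the gas phase. On its other basis set we have a -14.2 kcal/mol reaction energy in electronic energy between the separate, relaxed molecules of the two sides at PBE0-D3(BJ)/def2-TZVP//B3LYP-D3(BJ)/def2-SVP in the gas phase. The board closes with a -15.8 kcal/mol reaction energy in electronic energy between the separate, relaxed molecules of the two sides at ωB97X-D/def2-SVP//B3LYP-D3(BJ)/def2-SVP in the gas phase.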